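Three bonds are at stake in `CC(C)C[C:6]#[CH:5].C[B:9](Cl)[Cl:4]>>CC(C)C/[C:6](=[CH:5]/[Cl:4])[B:9](C)Cl`: C6-B9 and C5-Cl4 have to be made, and B9-Cl4 has to be broken. As drawn, from left to right, this step is a haloboration of an alkyne, boron and the halogen adding to one side over four centres. The alkyne is `[CH:5]#[C:6]CC(C)C`, a terminal one with its triple bond between C5 and C6. C5 is the end carbon and carries a hydrogen, while C6 is the inner carbon and carries an isobutyl chain through the chain's methylene end. The boron partner is `C[B:9](Cl)[Cl:4]`, in which B9 carries a methyl group and two chlorines, of which Cl4 is the one that moves. Boron goes to the inner carbon and chlorine to the end carbon. The product is `C[B:9](Cl)/[C:6](=[CH:5]\[Cl:4])CC(C)C`. C6 now bears boron and the chain, C5 bears Cl4 and its hydrogen, and B9 bears a methyl group and one chlorine. C6-C5 is drawn as a double bond, with B9 and Cl4 cis across it. Gas phase, electronic energies, barriers from the separated molecules; the geometries come from B3LYP-D3(BJ)/def2-SVP. -7.8 kcal/mol: by so much this step's barrier moves from B3LYP/def2-SVP, 23.2 kcal/mol, to B3LYP-D3(BJ)/def2-SVP, 15.4 kcal/mol. For that change the class's median is -8.0 kcal/mol over 53 steps computed alike; eight of ten lie between -10.4 kcal/mol and -6.1 kcal/mol; this step lies inside that span. The barrier at B3LYP-D3(BJ)/def2-SVP of a next step computed alike is estimated by its barrier at B3LYP/def2-SVP with the class's median added, give or take 2.4 kcal/mol: in the class itself that held for eight of ten or more of the steps. If nothing is added, this step's barrier at B3LYP/def2-SVP is 7.8 kcal/mol off the one at B3LYP-D3(BJ)/def2-SVP; the sum with the median, 15.2 kcal/mol, is 0.2 kcal/mol off, within the allowance. This step is itself among the 53 steps counted.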